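`C[Si](C)(C)C/[N:4]=[CH:1]/[CH:9]=[C:3](/C)[CH3:7]`

Look first at the groups around the reacting atoms. N4 carries a trimethylsilylmethyl group and is doubly bonded to C1, and C1 is joined to C9. C9 is doubly bonded to C3, and C3 carries two methyl groups. The one labelled C7 holds the hydrogen H7. Here is the step as drawn: `C[Si](C)(C)C/[N:4]=[CH:1]/[CH:9]=[C:3](/C)[CH3:7]>>C[Si](C)(C)C[NH:4]/[CH:1]=[CH:9]\[C:3](C)=[CH2:7]`.

The step drawn here, read from left to right, is a [1,5] sigmatropic shift of hydrogen from a methyl group, cis to the imine carbon and facing the lone pair of nitrogen, to the nitrogen of a 1-azadiene, giving a dienamine.

What has to change? H7-N4 forms and H7-C7 breaks. C1-N4 drops to a single bond, C9-C1 rises to a double bond, C3-C9 drops to a single bond and C7-C3 rises to a double bond.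

What would you guess from the structures alone? The forecaster mistook the C7 methyl group, which is allylic, for an unactivated one with a strong H7-C7 bond, and reasoned that breaking this bond would be the costly part. The forecaster thought the strong new H7-N4 bond and the lone pair of nitrogen would ease the shift slightly. The forecaster judged the imine double bond stronger than the new carbon-carbon double bond. It also expected the swap of a trisubstituted alkene for a terminal methylene to count against the product. The forecaster assumed that a donor nitrogen conjugated into a full diene would pay this back. The forecaster concluded that these effects would roughly offset and that the imine side would keep the edge.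

So how high is the climb? Unless something else is named, an energy here is an electronic energy at ωB97M-V/def2-TZVP on geometries from B3LYP-D3(BJ)/def2-SVP in the gas phase, and a barrier is counted from the reactant at its lowest located minimum. The calculation finds a 28.7 kcal/mol barrier in electronic energy above the reactant at its lowest located minimum at ωB97M-V/def2-TZVP//B3LYP-D3(BJ)/def2-SVP in the gas phase. The blind forecast of 33.0 kcal/mol for the barrier in electronic energy above the reactant at its lowest located minimum at ωB97M-V/def2-TZVP//B3LYP-D3(BJ)/def2-SVP in the gas phase was 4.3 kcal/mol too high.

Now walk through the kinds of energy, starting from that bare electronic figure. Next in line is a 26.2 kcal/mol barrier in electronic energy with zero-point energy above the reactant at its lowest located minimum at ωB97M-V/def2-TZVP//B3LYP-D3(BJ)/def2-SVP in the gas phase. Enthalpy brings a 25.4 kcal/mol barrier in enthalpy above the reactant at its lowest located minimum at ωB97M-V/def2-TZVP//B3LYP-D3(BJ)/def2-SVP in the gas phase. Then you reach a 28.0 kcal/mol barrier in free energy (harmonic, 1 atm) above the reactant at its lowest located minimum at ωB97M-V/def2-TZVP//B3LYP-D3(BJ)/def2-SVP in the gas phase. The treatment of the low modes brings a 27.4 kcal/mol barrier in free energy (low modes after Grimme, 1 atm) above the reactant at its lowest located minimum at ωB97M-V/def2-TZVP//B3LYP-D3(BJ)/def2-SVP in the gas phase.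

What is a standard state? For a free energy of dissolved species, it is the reference concentration at which every species is taken to stand. Change that reference and you read a 28.0 kcal/mol barrier in free energy (harmonic, 1 M) above the reactant at its lowest located minimum at ωB97M-V/def2-TZVP//B3LYP-D3(BJ)/def2-SVP in the gas phase.

Now keep the structures and change the method. Keeping the structures of the saddle point and of the minima on both sides as B3LYP-D3(BJ)/def2-SVP gave them, the barrier in electronic energy above the reactant at its lowest located minimum in the gas phase is 25.4 kcal/mol at B3LYP-D3(BJ)/def2-SVP, 30.3 kcal/mol at M06-2X/6-31G(d), 28.1 kcal/mol at M06-2X/def2-TZVP, 27.6 kcal/mol at ωB97X-D/6-311+G(d,p) and 28.7 kcal/mol at ωB97M-V/def2-TZVP. How does one method stand against the level of the geometry? Set against B3LYP-D3(BJ)/def2-SVP, M06-2X/6-31G(d)//B3LYP-D3(BJ)/def2-SVP raises the barrier, counted from the reactant at its lowest located minimum, by 4.9 kcal/mol, both in electronic energy in the gas phase.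

What about a surrounding medium? Going from the gas phase to the SMD (solvation model based on density) continuum model of acetonitrile at B3LYP-D3(BJ)/def2-SVP, in electronic energy, moves the barrier, counted from the reactant at its lowest located minimum, by 0.0 kcal/mol, which counts as about the same. Likewise, going from the gas phase to the SMD (solvation model based on density) continuum model of toluene at B3LYP-D3(BJ)/def2-SVP, in electronic energy, moves the barrier, counted from the reactant at its lowest located minimum, by 0.1 kcal/mol, which counts as about the same.

Where does the step lead? The path ends with a reaction energy of 5.2 kcal/mol in electronic energy between the minima at the two ends of the path at ωB97M-V/def2-TZVP//B3LYP-D3(BJ)/def2-SVP in the gas phase. The blind forecast of 3.0 kcal/mol for the reaction energy in electronic energy between the separate, relaxed molecules of the two sides at ωB97M-V/def2-TZVP//B3LYP-D3(BJ)/def2-SVP in the gas phase was 2.2 kcal/mol too low.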